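Look first at the group on the furan ring. In `CS[c:4]1[cH:8][cH:9][cH:7]o1` a methylthio group sits on C4, the ring carbon bonded to the ring oxygen and to C8. In `c1ccc(-[c:4]2[cH:8][cH:9][cH:7]o2)cc1` that position carries a phenyl group, in `CC(=O)N[c:4]1[cH:8][cH:9][cH:7]o1` an acetamido group, and in `CC[c:4]1[cH:8][cH:9][cH:7]o1` an ethyl group. The other ring carbon bonded to oxygen, C7, keeps its hydrogen in all four, and C8 and C9 complete the ring, each with a hydrogen of its own. The partner is always ethylene, `[CH2:5]=[CH2:2]`, with its carbons C5 and C2.

What happens to these atoms? Take `CS[c:4]1o[cH:7][cH:9][cH:8]1.[CH2:5]=[CH2:2]>>CS[C@:4]12O[C@H:7]([CH:9]=[CH:8]1)[CH2:2][CH2:5]2` as your example. C4-C5 forms and C7-C2 forms, and the reacting atoms make a ring of six at the transition state: C4, C5, C2, C7, C9 and C8. C5-C2 drops to a single bond, C4-C8 and C9-C7 drop to single bonds, and C8-C9 rises to a double bond. The ring oxygen stays bonded to C4 and C7, so it ends up as the bridge of the product, `CS[C@:4]12[CH:8]=[CH:9][C@H:7]([CH2:2][CH2:5]1)O2`. C4 goes from three neighbours to four, and the varied group sits directly on one end of the new framework.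

How do you sort the groups as drawn? Sort them by the atom joined to C4. That atom is sulfur in the methylthio group and nitrogen in the acetamido group. It is carbon in the other two, a ring carbon in the phenyl group and a methylene carbon in the ethyl group.

Now, what would you guess from the drawings alone? The forecaster reasoned that the nitrogen lone pair of the acetamido group would feed into the ring and ease the partial positive character building at C4, giving the lowest barrier. The forecaster expected that the methylthio group would come second, with a sulfur that should help at the terminus but donate more weakly than nitrogen. The forecaster judged that the ethyl group would be only a weak inductive donor and would sit third. The forecaster thought that the phenyl group would have the highest barrier, because its conjugation with the furan would be sacrificed as C4 bent out of plane; it also expected the flat ring to add contact with the approaching ethylene.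

Time for numbers, and first the convention: energies are given in electronic energy at ωB97M-V/def2-TZVP//B3LYP-D3(BJ)/def2-SVP in the gas phase, unless something else is named, and a barrier is counted from the separated molecules. The blind forecast that the barriers would rise in the order the acetamido member, the methylthio member, the ethyl member and the phenyl member stays open: the calculation does not settle it: in rising order of the barrier in electronic energy above the separated molecules at ωB97M-V/def2-TZVP//B3LYP-D3(BJ)/def2-SVP in the gas phase: the acetamido member, 22.5 kcal/mol, and the ethyl member, 22.7 kcal/mol, and the phenyl member, 23.0 kcal/mol, and the methylthio member, 23.3 kcal/mol, about the same. How wide is the spread? The calculation gives a range of 0.8 kcal/mol between the lowest and the highest value of the barrier in electronic energy above the separated molecules at ωB97M-V/def2-TZVP//B3LYP-D3(BJ)/def2-SVP in the gas phase in the series. Beside it stands a range of 1.4 kcal/mol between the lowest and the highest value of the barrier in electronic energy above the separated molecules at B3LYP-D3(BJ)/def2-SVP in the gas phase in the series.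

Where do the products lie? Start with the methylthio group, with a reaction energy for the methylthio member of -16.7 kcal/mol in electronic energy between the separate, relaxed molecules of the two sides at ωB97M-V/def2-TZVP//B3LYP-D3(BJ)/def2-SVP in the gas phase. The phenyl group comes next in our tour, with a reaction energy for the phenyl member of -13.3 kcal/mol in electronic energy between the separate, relaxed molecules of the two sides at ωB97M-V/def2-TZVP//B3LYP-D3(BJ)/def2-SVP in the gas phase. For the acetamido group you find a reaction energy for the acetamido member of -17.4 kcal/mol in electronic energy between the separate, relaxed molecules of the two sides at ωB97M-V/def2-TZVP//B3LYP-D3(BJ)/def2-SVP in the gas phase. The ethyl group has a reaction energy for the ethyl member of -15.8 kcal/mol in electronic energy between the separate, relaxed molecules of the two sides at ωB97M-V/def2-TZVP//B3LYP-D3(BJ)/def2-SVP in the gas phase.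

Now step inside the saddle point. A word on terms: by bond order is meant the Wiberg bond order in the IAO basis, by charge the IAO charge, at B3LYP-D3(BJ)/def2-SVP. The transition state is central in all four members. How far have the two new bonds come? C4-C5 stands at 42% of its change in bond order at the transition state of the methylthio member, and C7-C2 stands at 48% of its change in bond order. C4-C5 stands at 42% of its change in bond order at the transition state of the phenyl member, and C7-C2 stands at 50% of its change in bond order. C4-C5 stands at 41% of its change in bond order at the transition state of the acetamido member, and C7-C2 stands at 48% of its change in bond order. C4-C5 stands at 44% of its change in bond order at the transition state of the ethyl member, and C7-C2 stands at 46% of its change in bond order. At the transition state of the ethyl member, C7-C2 and C4-C5 are about equally far along.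

What about distance? The optimised structures have C7-C2 at 2.09 Å at the transition state of the methylthio member and C7-C2 at 2.04 Å at the transition state of the phenyl member. Beside these stand C7-C2 at 2.08 Å at the transition state of the acetamido member and C7-C2 at 2.12 Å at the transition state of the ethyl member.

One quantity remains, on the very atom that carries the varied group. Here the calculation sorts the members: in rising order of the charge on C4 at the transition state: the methylthio member, 0.07 e; the phenyl member, 0.19 e, and the ethyl member, 0.20 e, about the same; the acetamido member, 0.29 e.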